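Student: When somebody quotes "the barrier" for this substitution, which number do they mean?

Tutor: Look at the structures before any number. The reaction is `CC(C)(C)[O-:3].CO[CH2:2][Br:8]>>CO[CH2:2][O:3]C(C)(C)C.[Br-:8]`. O3 is the charged oxygen of `CC(C)(C)[O-:3]`, and it sits on a carbon that carries three methyl groups. C2 in `CO[CH2:2][Br:8]` is a methylene carbon bonded to Br8 on one side and to a methoxy oxygen on the other. O3-C2 forms and C2-Br8 breaks, which gives `COCOC(C)(C)C` and free bromide.

A forecaster who saw only these structures expected a low barrier. The forecaster reasoned that a lone pair on the methoxy oxygen would support C2 as it loses electron density on the way over. It reasoned that the same donation would weaken the bond to bromine, and that bromide should leave readily anyway. The forecaster judged the alkoxide to be very basic and very reactive, and it thought that a carbon with only two hydrogens would leave room for the approach. For the reaction energy the forecaster expected a large release, since a concentrated charge on oxygen would become a diffuse one on bromide and a strong bond would replace a weak one.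

Now the convention: energies are given in electronic energy at ωB97M-V/def2-TZVP//B3LYP-D3(BJ)/ma-def2-SVP (with p functions on hydrogen) in a conductor-like polarizable continuum model of acetonitrile, unless something else is named, and a barrier is counted from the separated molecules; the geometries were optimised in that medium too. In that convention the saddle point has a -0.9 kcal/mol barrier in electronic energy above the separated molecules at ωB97M-V/def2-TZVP//B3LYP-D3(BJ)/ma-def2-SVP (with p functions on hydrogen) in a conductor-like polarizable continuum model of acetonitrile. As to the height of the step, the blind forecast of 10.0 kcal/mol for the barrier in electronic energy above the separated molecules at ωB97M-V/def2-TZVP//B3LYP-D3(BJ)/ma-def2-SVP (with p functions on hydrogen) in a conductor-like polarizable continuum model of acetonitrile was 10.9 kcal/mol too high. The two sides of the equation are separated by a -56.8 kcal/mol reaction energy in electronic energy between the separate, relaxed molecules of the two sides at ωB97M-V/def2-TZVP//B3LYP-D3(BJ)/ma-def2-SVP (with p functions on hydrogen) in a conductor-like polarizable continuum model of acetonitrile. The blind forecast of -30.0 kcal/mol for the reaction energy in electronic energy between the separate, relaxed molecules of the two sides at ωB97M-V/def2-TZVP//B3LYP-D3(BJ)/ma-def2-SVP (with p functions on hydrogen) in a conductor-like polarizable continuum model of acetonitrile was 26.8 kcal/mol too high.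

Next, change the kind of energy and keep everything else. Zero-point energy is the vibrational energy that a molecule keeps even in its lowest state. Adding it has this effect: going from electronic energy to electronic energy with zero-point energy at B3LYP-D3(BJ)/ma-def2-SVP (with p functions on hydrogen) in a conductor-like polarizable continuum model of acetonitrile moves the barrier, counted from the separated molecules, by 0.1 kcal/mol, which counts as about the same. One step further, going from electronic energy to enthalpy at B3LYP-D3(BJ)/ma-def2-SVP (with p functions on hydrogen) in a conductor-like polarizable continuum model of acetonitrile moves the barrier, counted from the separated molecules, by 0.6 kcal/mol, which counts as about the same. Free energy is another matter: going from electronic energy to free energy (harmonic, 1 atm) at B3LYP-D3(BJ)/ma-def2-SVP (with p functions on hydrogen) in a conductor-like polarizable continuum model of acetonitrile raises the barrier, counted from the separated molecules, by 9.3 kcal/mol. With the low modes treated differently, the calculation arrives at a 10.1 kcal/mol barrier in free energy (low modes after Grimme, 1 atm) above the separated molecules at ωB97M-V/def2-TZVP//B3LYP-D3(BJ)/ma-def2-SVP (with p functions on hydrogen) in a conductor-like polarizable continuum model of acetonitrile. Changing the standard state as well leaves an 8.2 kcal/mol barrier in free energy (low modes after Grimme, 1 M) above the separated molecules at ωB97M-V/def2-TZVP//B3LYP-D3(BJ)/ma-def2-SVP (with p functions on hydrogen) in a conductor-like polarizable continuum model of acetonitrile.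

Finally, from where do we count? Two molecules that meet offer a second place to start counting. With that other start, the same saddle point has a 4.7 kcal/mol barrier in electronic energy above the complex of the two partners at ωB97M-V/def2-TZVP//B3LYP-D3(BJ)/ma-def2-SVP (with p functions on hydrogen) in a conductor-like polarizable continuum model of acetonitrile. In free energy the complex gives a 4.4 kcal/mol barrier in free energy (low modes after Grimme, 1 atm) above the complex of the two partners at ωB97M-V/def2-TZVP//B3LYP-D3(BJ)/ma-def2-SVP (with p functions on hydrogen) in a conductor-like polarizable continuum model of acetonitrile. For the distance between the two zeros at the level of the geometries, counted from the complex of the two partners the barrier in electronic energy at B3LYP-D3(BJ)/ma-def2-SVP (with p functions on hydrogen) in a conductor-like polarizable continuum model of acetonitrile is 4.5 kcal/mol higher than counted from the separated molecules. One caution: in a basis of this size each partner borrows the other's basis functions once the two are close, which lowers the complex and the transition state by a few kcal/mol against the separated molecules (basis-set superposition).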